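The question is how high the barrier of the step `CO[B:5](OC)[CH2:8]/[CH:4]=[CH:2]/Cl.c1coc([CH:6]=[O:7])n1>>CO[B:5](OC)[O:7][C@H:6](c1ncco1)[C@@H:2](Cl)[CH:4]=[CH2:8]` stands and what its transition state looks like. The forecaster could see the structures and the list of changing bonds, and it could see no number from the calculation.

The step drawn here, read from left to right, is an allylboration of an aldehyde.

Partner A is `CO[B:5]([CH2:8]/[CH:4]=[CH:2]/Cl)OC`, which bears C2, C4, B5 and C8, and partner B is `[O:7]=[CH:6]c1ncco1`, which bears C6 and O7. In partner A, B5 carries two methoxy groups and sits on C8, and C4 is double-bonded to C2, which bears the chlorine. In partner B, C6 carries the oxazole ring and is double-bonded to O7. C2-C6 forms, B5-O7 forms and C8-B5 breaks. C4-C8 rises to a double bond, and C2-C4 and O7-C6 each drop to a single bond. The reacting atoms form a ring of six atoms, in a chair.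

The forecaster reasoned that the two methoxy groups would weaken the Lewis acidity of B5 and raise the barrier. The forecaster reasoned that the chlorine on C2 would reduce the nucleophilicity of the allyl terminus and raise the barrier somewhat. The forecaster expected the oxazole ring to make C6 more electrophilic and to lower the barrier. The forecaster judged that the mildly deactivated nucleophile should be set against the activated electrophile to arrive at a figure for the barrier. The forecaster pictured C2-C6 as partly formed at the transition state. The forecaster expected C8-B5 to be stretched and still unbroken since bonding between B5 and O7 should compensate for the lengthening. The forecaster concluded that a transition state with bond making and breaking both partly advanced and the ring well organized would be central.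

The carbon-carbon contact shows a C2-C6 distance of 2.24 Å at the transition state; the forecast of 2.20 Å for C2-C6 came out 0.04 Å too short, which counts as a hit. The same bond ends with a C2-C6 distance of 1.54 Å at the product end of the path. Partner A brings in a C8-B5 distance of 1.59 Å at the reactant end of the path, and the optimised structure has a C8-B5 distance of 1.79 Å at the transition state. The forecast of 1.78 Å for C8-B5 came out 0.01 Å too short, which counts as a hit. The contact between boron and oxygen shows a B5-O7 distance of 1.53 Å, and the same bond ends with a B5-O7 distance of 1.37 Å at the product end of the path. The motion that carries the atoms across the pass has a single imaginary frequency of 301i cm-1. Of the stretching of the three forming and breaking bonds in the imaginary mode, C2-C6 makes up 70%.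

Turning to the energy of the step, the level is ωB97X-D/def2-TZVP//B3LYP-D3(BJ)/def2-SVP in the gas phase and the energies are given in electronic energy, unless something else is named; a barrier is counted from the complex of the two partners. The calculation gives a barrier of 16.5 kcal/mol in electronic energy above the complex of the two partners at ωB97X-D/def2-TZVP//B3LYP-D3(BJ)/def2-SVP in the gas phase. The blind forecast of 17.0 kcal/mol for the barrier in electronic energy above the complex of the two partners at ωB97X-D/def2-TZVP//B3LYP-D3(BJ)/def2-SVP in the gas phase came out 0.5 kcal/mol too high, which counts as a hit. On the cost of reshaping the partners, the electronic distortion energy of partner A at B3LYP-D3(BJ)/def2-SVP in the gas phase, 43.8 kcal/mol, is larger than that of partner B, 9.6 kcal/mol. Against that distortion stands an electronic interaction energy of -54.8 kcal/mol between the two distorted partners at the transition state at B3LYP-D3(BJ)/def2-SVP in the gas phase. Across the whole step the computed energies show a reaction energy in electronic energy between the minima at the two ends of the path at ωB97X-D/def2-TZVP//B3LYP-D3(BJ)/def2-SVP in the gas phase that comes to -33.9 kcal/mol.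

One question remains, the look of the transition state. By bond order is meant the Wiberg bond order in the IAO basis, by charge the IAO charge, at B3LYP-D3(BJ)/def2-SVP. The three bonds that form or break stand with a bond order of 0.32 for C2-C6 at the transition state, a bond order of 0.71 for B5-O7 and a bond order of 0.60 for C8-B5. C2-C6 has covered 33% of the way to its product bond order. B5-O7 has covered 65% of the way to its product bond order. C8-B5 has covered 36% of the way to its product bond order. On average the three forming and breaking bonds stand at 45% of their change in bond order, and the blind forecast that the transition state would be central holds: this is a central transition state.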